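What can be read from a drawing, and what has to wait for a calculation? The forecaster could see the drawn reaction and the bonds that change in it, but it could see no energy, no length and no charge. The reaction as drawn is `CC[C:4]#[N+:7][CH2-:6].CCC[C:2]#[C:5]C>>CCC[C:2]1=[C:5](C)[CH2:6][N:7]=[C:4]1CC`. As drawn, from left to right, this step is a 1,3-dipolar cycloaddition of a nitrile ylide to an alkyne. Partner A is `[CH2-:6][N+:7]#[C:4]CC`, which bears C4, C6 and N7, and partner B is `C[C:5]#[C:2]CCC`, which bears C2 and C5. In partner A, C4 carries an ethyl group and a triple bond to N7, which bears the formal positive charge, and C6 on the other side of N7 bears the formal negative charge. In partner B, C2 carries a propyl group and C5 a methyl group, with a triple bond between them. C4-C2 and C6-C5 form, so the two partners join at both ends. The product as drawn holds a five-membered ring.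

What should the climb look like from the structures alone? The forecaster reasoned that a nitrile ylide should react readily with almost any multiple bond. The forecaster judged this dialkyl alkyne to be only mildly activated, and it expected the barrier to reflect that. The forecaster reasoned that the alkyl groups should make the alkyne electron-rich. It expected donation from the alkyne into the empty orbital of the dipole, concentrated at C4. It therefore expected C4-C2 to be more advanced than C6-C5 at the transition state, while C6 should lag as a nucleophilic carbanion. The forecaster expected both forming bonds to be still long. The forecaster reasoned that a strongly exothermic step should have an early transition state.

What does the climb cost? Energies are given in enthalpy at ωB97X-D/def2-TZVP//B3LYP-D3(BJ)/def2-SVP in the gas phase and a barrier is counted from the complex of the two partners, unless something else is named. What does it take to bend the two partners, and what comes back from their contact? The 10.4 kcal/mol of electronic energy to distort partner A, the 8.3 kcal/mol of electronic energy to distort partner B and the electronic interaction energy of -10.1 kcal/mol between them add up to the barrier of 8.6 kcal/mol in electronic energy above the separated molecules at B3LYP-D3(BJ)/def2-SVP in the gas phase. And how high is the barrier from the complex? The calculation gives a 17.4 kcal/mol barrier in enthalpy above the complex of the two partners at ωB97X-D/def2-TZVP//B3LYP-D3(BJ)/def2-SVP in the gas phase. The blind forecast of 9.0 kcal/mol for the barrier in enthalpy above the complex of the two partners at ωB97X-D/def2-TZVP//B3LYP-D3(BJ)/def2-SVP in the gas phase proved 8.4 kcal/mol too low. And the whole step? Between its two ends stands a -85.7 kcal/mol reaction energy in enthalpy between the minima at the two ends of the path at ωB97X-D/def2-TZVP//B3LYP-D3(BJ)/def2-SVP in the gas phase.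

What does the transition state itself look like? The optimised structure carries a single imaginary frequency of 322i cm-1. How long is each forming bond there? It has a C4-C2 distance of 2.44 Å at the transition state. The forecast of 2.25 Å for C4-C2 proved 0.19 Å too short. The other forming bond has a C6-C5 distance of 2.51 Å. On that distance: the forecast of 2.50 Å for C6-C5 proved 0.01 Å too short, which counts as a hit. How much ground remains? For comparison, the product has a C4-C2 distance of 1.49 Å at the product end of the path and a C6-C5 distance of 1.51 Å.

Lengths leave the bonding open, so what do the electrons do? To follow that, charges are IAO charges and bond orders are Wiberg bond orders in the IAO basis, at B3LYP-D3(BJ)/def2-SVP. Which way has charge gone by this point? Partner A has given up 0.10 e of charge at the transition state, and partner B has taken up 0.10 e of charge at the transition state. The forecast of donation from the alkyne into the dipole does not hold: the net flow of charge runs the other way. And the frontier orbitals of the separate partners? The gap from the HOMO of partner A to the LUMO of partner B at B3LYP-D3(BJ)/def2-SVP, 6.5 eV, and the gap from the HOMO of partner B to the LUMO of partner A at B3LYP-D3(BJ)/def2-SVP, 6.7 eV, are about the same. What of the bonds that already exist? The transition state has a bond order of 2.58 for C2-C5 at the transition state and a bond order of 1.45 for C6-N7. How far have the new bonds come? The bond order of C4-C2 at the transition state, 0.20, and that of C6-C5, 0.20, are about the same. At the transition state, C6-C5 and C4-C2 are about equally far along, with a synchronicity of 0.98 at the transition state. On average the two forming bonds stand at 19% of their change in bond order at the transition state. On the overall look of the structure, the blind forecast that the transition state would be early holds: this is an early transition state.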